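The question is how `N#CC1CC[C:8](=[O+:7][O-:3])[CH2:6]C1>>N#C[C@H]1CC[C:8]([O:7][OH:3])=[CH:6]C1` runs bond by bond, how high its barrier is and where the step ends.

The molecule is built on a six-membered carbon ring. Ring carbon C8 carries O7, drawn with a double bond to C8 and a formal positive charge, and O7 carries the end oxygen O3, drawn with a formal negative charge. Next to C8 stands the ring methylene C6, which bears H6. The cyano group stands on the ring carbon opposite C8, two bonds from C6.

As drawn, from left to right, this step is a 1,4-shift of a hydrogen from the syn alkyl group of a carbonyl oxide to its end oxygen.

Comparing the two drawings gives the list of changes. H6-C6 breaks and H6-O3 forms. C6-C8 rises to a double bond, and C8-O7 drops to a single bond. Four questions are open. How long are the two bonds to H6 at the transition state? Has one of them come further than the other? What charge does the moving hydrogen carry? Where between reactant and product does the transition state lie?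

At the two ends of the path the calculation has an H6-C6 distance of 1.10 Å at the reactant end of the path and an H6-O3 distance of 0.97 Å at the product end of the path. Between them lies the saddle point, with 1.37 Å for H6-O3 and 1.34 Å for H6-C6 at the transition state and a single imaginary frequency of 1545i cm-1.

To measure how far each bond has come, note that by bond order is meant the Wiberg bond order in the IAO basis, by charge the IAO charge, at B3LYP-D3(BJ)/def2-SVP. The saddle point has H6-O3 with a bond order of 0.36 at the transition state and H6-C6 with a bond order of 0.51. H6-O3 has covered 41% of the way to its product bond order, and H6-C6 has covered 44% of the way to its product bond order. H6-C6 and H6-O3 are about equally far along at the transition state. The heavy-atom bonds around C8 take part in the same step, with C6-C8 with a bond order of 1.30 at the transition state and C8-O7 with a bond order of 1.33.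

As for the moving hydrogen, the calculation has 0.18 e on H6 at the reactant end of the path and 0.24 e on H6 at the transition state.

On the position of the saddle point, the transition state is central, and the path has a single stage.

That leaves the energies: how high is the climb, and where does the step end? The level is ωB97M-V/def2-TZVP//B3LYP-D3(BJ)/def2-SVP in the gas phase, the energies are given in electronic energy and a barrier is counted from the reactant at its lowest located minimum, unless something else is named. The calculation puts the climb at a barrier of 14.7 kcal/mol above the reactant at its lowest located minimum, in electronic energy at ωB97M-V/def2-TZVP//B3LYP-D3(BJ)/def2-SVP in the gas phase. The step ends with a reaction energy that comes to -22.3 kcal/mol between the reactant and the product, each at its lowest located minimum, in electronic energy at ωB97M-V/def2-TZVP//B3LYP-D3(BJ)/def2-SVP in the gas phase.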